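Which groups sit on or next to the reacting atoms? The structures as drawn give the start: `O=[c:5]1[o:6][n:3][c:2](-[c:9]2cccc(-c3ccncc3)c2)[o:4]1>>O=[C:5]=[O:6].c1cc(-c2ccncc2)c[c:9]([N:3]=[C:2]=[O:4])c1`

The step drawn here, read from left to right, is a loss of carbon dioxide from a dioxazolone to an isocyanate (the Lossen type).

What does the reactant's ring hold? The ring has five members and carries no hydrogen. It runs from C5 to O6, on to N3 and C2, then through O4 and back to C5. C5 stands between the two ring oxygens, O4 and O6, and bears a carbonyl oxygen outside the ring. N3 has only its two ring neighbours, O6 and C2. C2 has O4 and N3 in the ring, and its one substituent is attached through C9.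

What is that substituent? It is a benzene ring, and C9 is the ring carbon bonded to C2. At the position meta to C9, the benzene ring carries a pyridine ring, joined through the carbon opposite the pyridine nitrogen.

What stands on the product side? One molecule is carbon dioxide, made up of C5, O6 and the carbonyl oxygen of the reactant. The other is the isocyanate, in which C9 carries N3, and the chain continues through C2 to O4, now a terminal oxygen.

Which bonds are gone, and which are new? C9-C2 breaks, and C9 passes from C2 to N3, where C9-N3 is the new bond. N3-O6 breaks and C5-O4 breaks, so the ring opens at two places. C2-O4 rises to a double bond. O6-C5 rises to a double bond.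

A reaction energy is the difference between the separate, relaxed molecules of the two sides; only the level of the energy changes: the geometries are those of B3LYP-D3(BJ)/def2-SVP; the comparison is of electronic energies in the gas phase.

This step's reaction energy reads -44.9 kcal/mol at B3LYP/def2-SVP and -41.3 kcal/mol at B3LYP-D3(BJ)/def2-SVP; that is a shift of +3.6 kcal/mol.

Over 256 counted steps of this class, the shift has its median at +3.5 kcal/mol; +3.2 kcal/mol to +4.2 kcal/mol holds eight of ten; among those counted, this step lies inside that span.

As to a further step of the class, add 3.5 kcal/mol to the value at B3LYP/def2-SVP, and the result estimates its reaction energy at B3LYP-D3(BJ)/def2-SVP, give or take 0.7 kcal/mol, that span's farthest reach from its median; that margin is on the change of level alone.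

Worked on this step, -44.9 kcal/mol plus 3.5 kcal/mol makes -41.4 kcal/mol; at B3LYP-D3(BJ)/def2-SVP the calculation gives -41.3 kcal/mol; 0.1 kcal/mol apart, inside the margin.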